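`[CH2:5]=[N+:3]=[N-:9].C[C:7]#[C:4]c1ccco1`

Let us begin at the board with the bonds that have to change. Two new bonds must form, C5-C7 and N9-C4. Alongside them, C5-N3 drops to a single bond and C7-C4 drops to a double bond. Here is the step as drawn: `[CH2:5]=[N+:3]=[N-:9].C[C:7]#[C:4]c1ccco1>>C[C:7]1=[C:4](c2ccco2)[N:9]=[N:3][CH2:5]1`.

As drawn, from left to right, this step is a 1,3-dipolar cycloaddition of a diazo compound to an alkyne.

Let us read both sides slowly. On the left, the methylene carbon C5 carries two hydrogens and is bonded to N3, and N3 is bonded to the terminal atom N9. N3 bears the formal plus charge and N9 the formal minus charge. In the partner, C7 carries the methyl group, C4 carries the furan ring, and these two carbons share the triple bond. On the right, the formal charges are gone. We count a ring of five atoms, running through C5, N3, N9, C4 and C7. The methyl group stays on C7, the furan ring stays on C4, and C5 keeps its two hydrogens.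

We have two conventions to fix on the board. Unless the sentence names something else, read every energy as electronic energy at B3LYP-D3(BJ)/def2-SVP in the gas phase and every barrier as measured from the complex of the two partners. Also, the bond orders are of Wiberg's kind, in the IAO basis.

Now we put our eyes on C5 and C7, and across from them on N9 and C4. The point at 1% of the stretch of the path in which the bonds change has an electronic energy at B3LYP-D3(BJ)/def2-SVP in the gas phase of 12.7 kcal/mol above the complex of the two partners, with 2.63 Å for C5-C7 (bond order 0.07), 2.68 Å for N9-C4 (0.04).

Where does the transition state lie? The transition state is reached at 29% of the stretch of the path in which the bonds change.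

How high is it? The calculation gives a 20.0 kcal/mol barrier at B3LYP-D3(BJ)/def2-SVP in the gas phase, in electronic energy, above the complex of the two partners, and beside it stands a 21.8 kcal/mol barrier at ωB97M-V/def2-TZVP//B3LYP-D3(BJ)/def2-SVP in the gas phase, in electronic energy, above the complex of the two partners.

Is this saddle point early or late? Early or late is judged here by the bond orders: on average the two forming bonds have come 25% of their way at the transition state (early under 40%, late over 60%), which makes it early; the place on the way, in per cent of the stretch, is a second measure.

The path has a single stage.

Now we turn to the product side of the saddle point and read C5-C7 and N9-C4 again. The point at 75% of the stretch of the path in which the bonds change has an electronic energy at B3LYP-D3(BJ)/def2-SVP in the gas phase of 15.3 kcal/mol below the complex of the two partners, with 1.57 Å for C5-C7 (bond order 0.95), 1.93 Å for N9-C4 (0.74).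

At 75% of that stretch the path is not yet at its end: the energy there lies 31.8 kcal/mol above the minimum at the product end of the path. For the step as a whole we have a reaction energy of -47.1 kcal/mol at B3LYP-D3(BJ)/def2-SVP in the gas phase, in electronic energy, between the minima at the two ends of the path.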